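What barrier does the step `C=[C:3]([C:4](N)=[CH2:2])[N:8](C)N>>C=[C:3]1[C-:4](N)[CH2:2][N@+:8]1(C)N` have in two kinds of calculation on one set of geometries, and what is there to allow for on a next step of its kind? In the reactant an amino group sits on C4, and N8, which bears a methyl group and an amino group, sits on C3, the carbon next to C4. Sorted by what happens to the bonds, this step stands with steps that start from one molecule, from a public data set, recomputed alike, in which likewise a carbon-nitrogen bond forms and a carbon-carbon double bond becomes a single bond. Membership goes by the changing bonds and by which of them share an atom, not by what else the molecule bears; the largest member has 10 non-hydrogen atoms. The reactant `[CH2:2]=[C:4](N)[C:3](=C)[N:8](C)N` is an open-chain diene: C4 is double-bonded to the methylene carbon C2, C3 is double-bonded to another methylene carbon, and a single bond joins C3 and C4. With its second nitrogen on N8, the substituent on C3 is a hydrazine unit. N8 and C2 stand at the two ends of the chain N8, C3, C4, C2, and no bond joins them in the reactant. In the step N8-C2 forms and C4-C2 drops to a single bond. The product `C=[C:3]1[C-:4](N)[CH2:2][N@+:8]1(C)N` holds a new four-membered ring with one nitrogen in it. N8 now bears a formal positive charge, with C2 as its new neighbour; C4 bears its amino group and a formal negative charge; C2 is now a ring methylene carbon. Barriers from the minimum at the reactant end of the path, in electronic energy, in the gas phase, on geometries optimised at B3LYP-D3(BJ)/def2-SVP. -0.4 kcal/mol: by so much this step's barrier moves from M06-2X/def2-TZVP, 67.8 kcal/mol, to ωB97M-V/def2-TZVP, 67.4 kcal/mol. For that change the class's median is -1.2 kcal/mol over 96 steps computed alike; eight of ten lie between -2.0 kcal/mol and 0.0 kcal/mol; this step lies inside that span. Take the barrier at M06-2X/def2-TZVP of a next step computed alike and add the median of its class; the barrier at ωB97M-V/def2-TZVP should lie within 1.2 kcal/mol of that: it held in eight of ten or more of these steps. Taken as it is, this step's barrier at M06-2X/def2-TZVP misses the one at ωB97M-V/def2-TZVP by 0.4 kcal/mol; once the median is added the distance is 0.8 kcal/mol (the sum: 66.6 kcal/mol): within the allowance; on this step the median added makes the miss larger, not smaller. This step is itself among the 96 steps counted.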